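The starting material `C=[C:8]([OH:2])[C:6](C)=[C:1](C)C` is a conjugated diene that carries a hydroxyl group. That hydroxyl group, with oxygen O2, sits on C8, and C8 also holds a terminal methylene group through a double bond. Next to C8 comes C6, which bears one methyl group, and C6 is doubly bonded to C1, which bears two methyl groups. The product `C=[C:8]=[C:6](C)[C:1](C)(C)[OH:2]` has the same carbon skeleton, but the hydroxyl group now stands on C1, beside the two methyl groups, and C8 has become the middle carbon of an allene.

Reading the two drawings against each other gives the list of changes. C1-O2 forms. C8-O2 breaks. C6-C1 drops to a single bond, and C8-C6 rises to a double bond. The oxygen keeps its hydrogen throughout, so the whole hydroxyl group moves from one end of a three-carbon unit to the other. The reacting atoms C8, C6, C1 and O2 form a ring of four atoms at the transition state.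

Several things are open at this stage. How high is the barrier for such a shift? Where on the path does the transition state lie? How do the lengths of the two carbon-oxygen bonds stand at the start of the stretch and beyond the top? Do the bonds change in one go or in separate phases?

Two conventions come before any number. For the energies, energies are given in electronic energy at B3LYP-D3(BJ)/def2-SVP in the gas phase, unless something else is named, and a barrier is counted from the minimum at the reactant end of the path. For the bonding, the bond orders are of Wiberg's kind, in the IAO basis.

The place to begin is the oxygen, with its distance to C1 on one side and to C8 on the other. 1% into the stretch of the path in which the bonds change, the electronic energy at B3LYP-D3(BJ)/def2-SVP in the gas phase stands at 43.6 kcal/mol above the minimum at the reactant end of the path; C1-O2 is 2.27 Å long (bond order 0.05), C8-O2 is 1.40 Å long (0.99).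

On the way the path is built, along the path the bonds change in one stage. For each of the two carbon-oxygen bonds the calculation also marks a midpoint of its own change. C1-O2 reaches half of its change at 45% of the stretch of the path in which the bonds change. C8-O2 reaches half of its change at 61% of that stretch.

Then comes the question of the top. According to the calculation, the transition state lies at 51% of that stretch. In addition, judged by how far the bond changes have come, the transition state is central.

Beyond the top, the same two distances around O2 are again the thing to look at, now with the hydroxyl group on its way to the carbon with the two methyl groups. 74% into the stretch of the path in which the bonds change, the electronic energy at B3LYP-D3(BJ)/def2-SVP in the gas phase stands at 61.1 kcal/mol above the minimum at the reactant end of the path; C1-O2 is 1.56 Å long (bond order 0.82), C8-O2 is 1.83 Å long (0.30).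

What remains is the height of the whole climb, which is the figure a chemist planning this shift asks for. The path itself has a 72.2 kcal/mol barrier in electronic energy above the minimum at the reactant end of the path at B3LYP-D3(BJ)/def2-SVP in the gas phase. A second energy evaluation on the same geometries comes out with a 71.8 kcal/mol barrier in electronic energy above the minimum at the reactant end of the path at ωB97M-V/def2-TZVP//B3LYP-D3(BJ)/def2-SVP in the gas phase.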